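In `C[c:3]1c(=O)o[cH:5][cH:4][cH:1]1.CO[C:9]#[CH:2]>>CO[C:9]1=[CH:2][C@H:5]2OC(=O)[C@:3]1(C)[CH:1]=[CH:4]2`, a methyl group sits on C3, and the ring carbonyl carbon stands next to C3. At the other reacting ring atom, C5 carries a hydrogen and is bonded to the ring oxygen.

As drawn, from left to right, this step is a Diels-Alder reaction of a 2-pyrone with an alkyne.

What are the two molecules on the left? The pyrone `C[c:3]1[cH:1][cH:4][cH:5]oc1=O` is a ring with one ring oxygen and a carbonyl group. Its four remaining ring carbons run C3, C1, C4, C5, with C3-C1 and C4-C5 as its double bonds. The alkyne `[CH:2]#[C:9]OC` has a methoxy group on C9, and its other end, C2, carries a hydrogen.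

What stands on the right? The product `CO[C:9]1=[CH:2][C@@H:5]2[CH:4]=[CH:1][C@@:3]1(C)C(=O)O2` is a single bicyclic molecule with C3 and C5 as bridgeheads. Three bridges join them: C9 and C2, then C1 and C4, then the carbonyl carbon and the ring oxygen.

Which bonds change? C3-C9 and C5-C2 are the two new bonds. C3-C9 joins the methyl-bearing carbon to the methoxy-bearing carbon, and C5-C2 joins the carbon beside the ring oxygen to the alkyne's hydrogen-bearing carbon. No connection between atoms is lost. C3-C1 drops to a single bond, C4-C5 drops to a single bond, C1-C4 rises to a double bond, and the triple bond C9-C2 becomes a double bond.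

What surrounds the reacting atoms on the product side? C3 has four carbon neighbours: its methyl group, the carbonyl carbon, C1 and C9. C5 has its hydrogen, the ring oxygen, C4 and C2.

All energies are electronic energies in the gas phase; the geometries come from B3LYP-D3(BJ)/def2-SVP and stay the same at both levels; each reaction energy is taken between the separate, relaxed molecules of the two sides. This step's reaction energy reads -43.5 kcal/mol at M06-2X/def2-TZVP and -48.9 kcal/mol at ωB97M-V/def2-TZVP; the shift is -5.4 kcal/mol. For this class (389 counted steps), the shift has a median of -4.9 kcal/mol, eight of ten from -5.9 kcal/mol to -4.3 kcal/mol; among those counted, this step lies inside that span. On a further step of the class, the estimate of the reaction energy at ωB97M-V/def2-TZVP is the value at M06-2X/def2-TZVP less 4.9 kcal/mol, usually to within 1.0 kcal/mol (how far that span reaches from its median); that margin is on the change of level alone. On this step: -43.5 kcal/mol less 4.9 kcal/mol gives -48.4 kcal/mol; the value computed at ωB97M-V/def2-TZVP is -48.9 kcal/mol, a gap of 0.5 kcal/mol, inside the margin.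

How often such an estimate holds was counted on some computed cases of the class; for further cases it may hold less often.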